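`[CH:2]#[N+:7][O-:1].C[C:4]1=[CH:3]CCCC1=O>>C[C@@:4]12C(=O)CCC[C@@H:3]1[CH:2]=[N:7][O:1]2`

`[CH:2]#[N+:7][O-:1].COC(=O)[C:4]1=[CH:3]CCCC1=O>>COC(=O)[C@@:4]12C(=O)CCC[C@@H:3]1[CH:2]=[N:7][O:1]2`

Each of the two reactions drawn here, read from left to right, is a 1,3-dipolar cycloaddition of a nitrile oxide to an alkene.

Same in both the methyl member and the methoxycarbonyl member is the parent nitrile oxide: C2 carries one hydrogen and a triple bond to N7, and N7 carries O1. Same too is the ring of the alkene partner, a cyclohexenone, with its C3-C4 double bond right beside the ketone. C3 carries a hydrogen, and C4 is bonded to the ketone carbon. Two new bonds form in each reaction: C2-C3 and O1-C4. C3-C4 drops to a single bond, and C2-N7 goes from a triple to a double bond. No bond is drawn as breaking. The one change between the two reactions is the group on C4: a methyl group in the methyl member, a methoxycarbonyl group in the methoxycarbonyl member. This group stands directly on an atom that gains a bond, and it stays there in the product. Each product is a fused bicycle: a five-membered isoxazoline ring of O1, N7, C2, C3 and C4 shares the C3-C4 bond with the six-membered ketone ring.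

Every barrier below is an electronic energy in the gas phase; both members' barriers are counted from the separated molecules; two barriers that lie 1.0 kcal/mol or less apart count as too close to call; the energies at both levels rest on the geometries optimised at B3LYP-D3(BJ)/def2-SVP.

At B3LYP-D3(BJ)/def2-SVP the barrier is 9.1 kcal/mol for the methyl member and 7.7 kcal/mol for the methoxycarbonyl member; between the two lies a gap of 1.4 kcal/mol, the methoxycarbonyl member being the lower.

At B3LYP-D3(BJ)/def2-TZVP one finds a barrier of 11.8 kcal/mol for the methyl member and of 11.1 kcal/mol for the methoxycarbonyl member: the two lie 0.7 kcal/mol apart, too close to call.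

With the change of level the methyl member's barrier moves by +2.7 kcal/mol and the methoxycarbonyl member's by +3.4 kcal/mol; the gap between the two, counted as the methoxycarbonyl member's barrier less the methyl member's, changes from -1.4 kcal/mol to -0.7 kcal/mol, by 0.7 kcal/mol.

Over 781 counted pairs, made of 884 reactions of this class, a barrier's move has a median size of 2.8 kcal/mol, a gap's move one of 0.3 kcal/mol, and eight of ten gaps move by no more than 0.7 kcal/mol; 445 of the pairs have a gap that is called at B3LYP-D3(BJ)/def2-SVP: at B3LYP-D3(BJ)/def2-TZVP the order is kept in 378 of these, turned round in none and too close to call in 67; this pair is among those counted.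

With a further pair of the class in view, the gap at B3LYP-D3(BJ)/def2-SVP stands for the gap at B3LYP-D3(BJ)/def2-TZVP, give or take 0.7 kcal/mol in eight cases of ten; a barrier by itself moves by 2.8 kcal/mol in the median, at least twice as far as a gap (0.3 kcal/mol); the 0.7 kcal/mol comes from the spread of the gaps' moves and says nothing of the error of either level.

Here the gap moves by 0.7 kcal/mol, which is within the allowance of 0.7 kcal/mol; the pair's order, called at B3LYP-D3(BJ)/def2-SVP, comes too close to call at B3LYP-D3(BJ)/def2-TZVP.

How often such an estimate holds was counted on some computed cases of the class; for further cases it may hold less often.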